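`C[BH-:3](C)[N+:6](c1cccc(Cl)c1)=[CH2:1]`

What stays the same in both reactions is the reacting core: a boron, B3, with two methyl groups and the hydrogen H3, bonded to the nitrogen N6, which carries a double bond to the methylene carbon C1. The 3-chlorophenyl member is drawn as `C[BH-:3](C)[N+:6](c1cccc(Cl)c1)=[CH2:1]>>C[B:3](C)[N:6](c1cccc(Cl)c1)[CH3:1]`, and the trifluoromethyl member as `C[BH-:3](C)[N+:6](C(F)(F)F)=[CH2:1]>>C[B:3](C)[N:6](C(F)(F)F)[CH3:1]`. In each, H3 passes from B3 to C1: H3-C1 forms and B3-H3 breaks in the same step, while C1-N6 drops to a single bond.

What differs between the two? The group on N6: a 3-chlorophenyl ring in one member, a trifluoromethyl group in the other. N6 stands between B3 and C1 and holds the double bond to C1. The varied group is attached directly to this reacting atom.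

That leaves several questions open. How high is the barrier in each member? How far have the bonds to H3 come at each transition state? Where does each step end?

The barrier comes before the rest. Throughout, energies are given in electronic energy at ωB97M-V/def2-TZVP//B3LYP-D3(BJ)/def2-SVP in the gas phase and a barrier is counted from the reactant at its lowest located minimum, unless something else is named. With the group on N6 exchanged, from the 3-chlorophenyl member to the trifluoromethyl member the barrier in electronic energy above the reactant at its lowest located minimum at ωB97M-V/def2-TZVP//B3LYP-D3(BJ)/def2-SVP in the gas phase goes down by 7.1 kcal/mol, from 24.9 kcal/mol to 17.8 kcal/mol.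

Next come the transition states. In what follows, bond orders are Wiberg bond orders in the IAO basis, at B3LYP-D3(BJ)/def2-SVP. Where does each one stand on its path? The transition state is early in both members.

How far have H3-C1 and B3-H3 come at these two points? The two members are about the same in the mean share of their change in bond order that the two forming and breaking bonds have made, the share of its change in bond order that H3-C1 has made and the share of its change in bond order that B3-H3 has made, all at the transition state.

How evenly do the bonds change in each member? The 3-chlorophenyl member comes to a synchronicity of 0.74 at the transition state of the 3-chlorophenyl member, and the trifluoromethyl member comes to a synchronicity of 0.79 at the transition state of the trifluoromethyl member.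

Where does each step end? The 3-chlorophenyl member arrives at `C[B:3](C)[N:6]([CH3:1])c1cccc(Cl)c1`, and the trifluoromethyl member arrives at `C[B:3](C)[N:6]([CH3:1])C(F)(F)F`. In both products, C1 and H3 belong to a methyl group on N6, and B3 keeps its bond to N6 and its two methyl groups. For the energy of the whole step, the reaction energy in electronic energy between the reactant and the product, each at its lowest located minimum at ωB97M-V/def2-TZVP//B3LYP-D3(BJ)/def2-SVP in the gas phase for the trifluoromethyl member, -48.0 kcal/mol, is lower than that for the 3-chlorophenyl member, -38.5 kcal/mol.

As a last comparison, the barrier in electronic energy above the reactant at its lowest located minimum at B3LYP-D3(BJ)/def2-SVP in the gas phase for the trifluoromethyl member, 18.4 kcal/mol, is lower than that for the 3-chlorophenyl member, 24.6 kcal/mol.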